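What sits on the reacting atoms? In `O=[C:9]=[CH2:1]` the carbon C9 carries the oxygen of the cumulated system and is doubly bonded to the methylene carbon C1. In `CO[C:2](OC)=[CH2:6]` the carbon C2 bears two methoxy groups, and its double-bond partner C6 is an unsubstituted methylene end.

Which bonds must change to reach `CO[C:2]1(OC)[CH2:1][C:9](=O)[CH2:6]1`? C1-C2 forms and C9-C6 forms. The product as drawn is a four-membered ring that keeps the carbonyl group and both methoxy groups.

How high should the climb be? The forecaster reasoned that the two methoxy groups push electron density onto C6. It reasoned that C6 would attack C9 ahead of the other closure. The forecaster pictured positive charge on C2 steadied by the two oxygens, and it pictured negative charge moving onto the carbonyl oxygen. A saddle point polarised in this way was expected to be reached easily.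

How much energy should be released? The forecaster argued that two pi bonds would be traded for two sigma bonds in a small ring. It expected the dimethoxy alkene to give up stabilisation from its two oxygens, and it expected the product to recover part of it.

From where is a barrier counted? For everything below, barriers are counted from the separated molecules; unless something else is named they are given in electronic energy, in the gas phase, at ωB97M-V/def2-TZVP//B3LYP-D3(BJ)/def2-SVP.

What does the saddle point cost? The calculation gives a barrier in electronic energy above the separated molecules at ωB97M-V/def2-TZVP//B3LYP-D3(BJ)/def2-SVP in the gas phase that comes to 15.8 kcal/mol. The blind forecast of 11.0 kcal/mol for the barrier in electronic energy above the separated molecules at ωB97M-V/def2-TZVP//B3LYP-D3(BJ)/def2-SVP in the gas phase came out 4.8 kcal/mol too low.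

What do other levels say on the same geometries? Side by side, with the saddle point and the minima on both sides kept as optimised at B3LYP-D3(BJ)/def2-SVP, the barrier in electronic energy above the separated molecules in the gas phase comes to 11.1 kcal/mol at B3LYP-D3(BJ)/def2-SVP, 7.7 kcal/mol at PBE0-D3(BJ)/def2-SVP, 12.7 kcal/mol at ωB97X-D/def2-SVP and 15.8 kcal/mol at ωB97M-V/def2-TZVP. Against the geometry's own level, going from B3LYP-D3(BJ)/def2-SVP to PBE0-D3(BJ)/def2-SVP//B3LYP-D3(BJ)/def2-SVP, in electronic energy in the gas phase, lowers the barrier, counted from the separated molecules, by 3.4 kcal/mol. In turn, going from B3LYP-D3(BJ)/def2-SVP to ωB97X-D/def2-SVP//B3LYP-D3(BJ)/def2-SVP, in electronic energy in the gas phase, raises the barrier, counted from the separated molecules, by 1.6 kcal/mol.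

Where does the product lie? Ring formation comes with a reaction energy of -25.8 kcal/mol in electronic energy between the separate, relaxed molecules of the two sides at ωB97M-V/def2-TZVP//B3LYP-D3(BJ)/def2-SVP in the gas phase. On this quantity, the blind forecast of -36.0 kcal/mol for the reaction energy in electronic energy between the separate, relaxed molecules of the two sides at ωB97M-V/def2-TZVP//B3LYP-D3(BJ)/def2-SVP in the gas phase came out 10.2 kcal/mol too low.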